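Start with the groups around the reacting atoms in `C[C:4]#[N+:3][C-:1](C1CC1)[C:9](C)=[O:6]>>C[c:4]1[n:3][c:1](C2CC2)[c:9](C)[o:6]1`. The step drawn here, read from left to right, is a ring closure of a C-acyl nitrile ylide to an oxazole. C4, the nitrile carbon, carries a methyl group and a triple bond to N3, and N3 has the formal plus charge. On its other side N3 is joined to C1, which has the formal minus charge and carries a cyclopropyl group. C1 is also bonded to C9, the carbonyl carbon of an acetyl group: C9 has its own methyl group and a double bond to O6. One bond forms, C4-O6, as the carbonyl oxygen closes onto the nitrile carbon. C9-O6 drops to a single bond, C1-C9 rises to a double bond, and C4-N3 is drawn double in the product. What is new there is a five-membered ring containing O6, with C4 now between O6 and N3 and still bearing its methyl group. N3 and C1 have lost their formal charges.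

On geometries from B3LYP-D3(BJ)/def2-SVP throughout: electronic energies in the gas phase, with barriers from the reactant at its lowest located minimum. From B3LYP-D3(BJ)/def2-SVP to B3LYP-D3(BJ)/def2-TZVP this step's barrier goes from 3.7 kcal/mol to 3.9 kcal/mol: by +0.2 kcal/mol. Computed alike, 53 steps of its class show a median move of +0.3 kcal/mol; between -0.2 kcal/mol and +0.7 kcal/mol fall eight of ten moves: this step lies inside that span. The class's median move, +0.3 kcal/mol, is slight, and the allowance is what counts; for a next step computed alike, put the B3LYP-D3(BJ)/def2-TZVP barrier at the B3LYP-D3(BJ)/def2-SVP barrier plus the class's median, allowance 0.5 kcal/mol: the sum lay that near in eight of ten or more of the steps counted. This step's own barriers, 3.7 kcal/mol at B3LYP-D3(BJ)/def2-SVP and 3.9 kcal/mol at B3LYP-D3(BJ)/def2-TZVP, differ by 0.2 kcal/mol; counting the median in, the sum is 4.0 kcal/mol, the distance 0.1 kcal/mol: within the allowance. This step is one of the 53 steps counted.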